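`Br[C:4]#[N+:3][O-:6].COC(=O)[C:5](Br)=[CH2:2]`

Two bonds have to be made, C4-C5 and O6-C2, and no bond has to be broken outright. The partners are `Br[C:4]#[N+:3][O-:6]`, in which C4 carries a bromine and is joined through N3 to the negatively charged O6, and `COC(=O)[C:5](Br)=[CH2:2]`, an alkene whose C5 carries a bromine and the methyl ester group and whose C2 is a methylene end. When C4-C5 forms and O6-C2 forms, the chain C4, N3, O6 is tied at both ends to the two alkene carbons, so a ring closes, and the product is `COC(=O)[C@@:5]1(Br)[C:4](Br)=[N:3][O:6][CH2:2]1`. In the drawn structures C4-N3 drops from a triple bond to a double bond, and C5-C2 drops to a single bond. The formal charges on N3 and O6 are gone in the product, and C5 has become a stereocentre that holds the bromine, the ester group, C4 and C2.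

At the saddle point the reacting atoms C4, N3, O6, C2 and C5 form a ring of five atoms, and the ester carbonyl group is s-cis to the reacting C5-C2 double bond. This saddle point and the minima on both sides of it were optimised at B3LYP-D3(BJ)/def2-SVP in the gas phase; every other level named below is a single point on those geometries. How high is the barrier of this step, and how does that number depend on the level at which it is evaluated? As a convention for all energies that come now, barriers are counted from the separated molecules; unless something else is named they are given in electronic energy, in the gas phase, at B3LYP-D3(BJ)/def2-SVP.

The shifts are taken with the geometry's own level as the point of departure, and the order of levels goes by their names. For the level that shares its name most closely with the starting one, going from B3LYP-D3(BJ)/def2-SVP to B3LYP/6-31G(d)//B3LYP-D3(BJ)/def2-SVP, in electronic energy in the gas phase, raises the barrier, counted from the separated molecules, by 6.9 kcal/mol. With the same basis set kept, going from B3LYP-D3(BJ)/def2-SVP to M06-2X/6-31G(d)//B3LYP-D3(BJ)/def2-SVP, in electronic energy in the gas phase, raises the barrier, counted from the separated molecules, by 4.1 kcal/mol. Back at the basis set of the optimisation, going from B3LYP-D3(BJ)/def2-SVP to PBE0-D3(BJ)/def2-SVP//B3LYP-D3(BJ)/def2-SVP, in electronic energy in the gas phase, moves the barrier, counted from the separated molecules, by 0.7 kcal/mol, which counts as about the same. For the remaining level, going from B3LYP-D3(BJ)/def2-SVP to ωB97M-V/def2-TZVP//B3LYP-D3(BJ)/def2-SVP, in electronic energy in the gas phase, raises the barrier, counted from the separated molecules, by 4.7 kcal/mol.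

What are the barriers themselves? The optimisation level yields a barrier of 5.2 kcal/mol in electronic energy above the separated molecules at B3LYP-D3(BJ)/def2-SVP in the gas phase. The single points then follow in the order used for the shifts. The calculation finds a barrier of 12.1 kcal/mol in electronic energy above the separated molecules at B3LYP/6-31G(d)//B3LYP-D3(BJ)/def2-SVP in the gas phase. Next comes a barrier of 9.2 kcal/mol in electronic energy above the separated molecules at M06-2X/6-31G(d)//B3LYP-D3(BJ)/def2-SVP in the gas phase. The third single point has a barrier of 5.9 kcal/mol in electronic energy above the separated molecules at PBE0-D3(BJ)/def2-SVP//B3LYP-D3(BJ)/def2-SVP in the gas phase. The series closes with a barrier of 9.9 kcal/mol in electronic energy above the separated molecules at ωB97M-V/def2-TZVP//B3LYP-D3(BJ)/def2-SVP in the gas phase.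

How does the ring product stand in energy against the two separate reactants? The geometry's own level has a -46.8 kcal/mol reaction energy in electronic energy between the separate, relaxed molecules of the two sides at B3LYP-D3(BJ)/def2-SVP in the gas phase. The same set of structures yields a -43.5 kcal/mol reaction energy in electronic energy between the separate, relaxed molecules of the two sides at B3LYP/6-31G(d)//B3LYP-D3(BJ)/def2-SVP in the gas phase. After it stands a -56.1 kcal/mol reaction energy in electronic energy between the separate, relaxed molecules of the two sides at M06-2X/6-31G(d)//B3LYP-D3(BJ)/def2-SVP in the gas phase. The computed value for the fourth level is a -52.6 kcal/mol reaction energy in electronic energy between the separate, relaxed molecules of the two sides at PBE0-D3(BJ)/def2-SVP//B3LYP-D3(BJ)/def2-SVP in the gas phase. The fifth entry is a -52.6 kcal/mol reaction energy in electronic energy between the separate, relaxed molecules of the two sides at ωB97M-V/def2-TZVP//B3LYP-D3(BJ)/def2-SVP in the gas phase.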